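Student: Which atoms join in this step, and what can I carry from it to a further step of the same class?

Tutor: Start with the groups on the atoms that take part. In `c1ccc([C:7]#[N+:5][CH2-:3])cc1` a phenyl ring sits on C7, and C7 is joined by a triple bond to N5, which carries the formal positive charge; N5 is bonded to C3, a methylene end with the formal negative charge. In `C[C:9]#[C:8]c1ccco1` both carbons of the triple bond are substituted: C9 bears a methyl group, and C8 bears a furan ring, bonded through the ring carbon beside the oxygen. The product side is one molecule, `C[C:9]1=[C:8](c2ccco2)[C:7](c2ccccc2)=[N:5][CH2:3]1`. As drawn, from left to right, this step is a 1,3-dipolar cycloaddition of a nitrile ylide to an alkyne.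

Read across the two sides and two new bonds appear. C7-C8 forms, between the phenyl-bearing carbon of the ylide and the furan-bearing carbon of the alkyne. C3-C9 forms, between the methylene end and the methyl-bearing carbon. The drawing shows no bond broken outright. C8-C9 is drawn triple in the alkyne and double in the product. The carbon-nitrogen triple bond of the ylide is drawn double in the product. The product holds a ring of five atoms, four carbons and one nitrogen. It is drawn with no formal charges. In the product, C7, C8 and C9 each have three bonded neighbours, and C3 has four, two of them hydrogens.

The two levels differ in how the energy is computed, not in the structures: the geometries are those of B3LYP-D3(BJ)/def2-SVP; by reaction energy is meant the difference between the separate, relaxed molecules of the two sides; the energies are electronic, in the gas phase. The reaction energy of this step is -89.8 kcal/mol at B3LYP-D3(BJ)/def2-SVP, -94.4 kcal/mol at ωB97M-V/def2-TZVP; that is a shift of -4.6 kcal/mol. Within the class, over 296 counted steps, the shift has a median of -2.9 kcal/mol, eight of ten from -4.5 kcal/mol to -2.2 kcal/mol; this step is among those counted and lies under that span. For a further step of this class, take 2.9 kcal/mol off the value at B3LYP-D3(BJ)/def2-SVP, and the result estimates that step's reaction energy at ωB97M-V/def2-TZVP, usually to within 1.6 kcal/mol (how far that span reaches from its median); the margin is on the shift between the two levels alone, not on how accurate either level is. Applied to this step, the rule turns -89.8 kcal/mol into -92.7 kcal/mol (less 2.9 kcal/mol); at ωB97M-V/def2-TZVP the calculation gives -94.4 kcal/mol, 1.7 kcal/mol away, outside the margin.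

How often such an estimate holds was counted on some computed cases of the class; for further cases it may hold less often.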